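`COC[C:3](=[C:8]=[O:2])[C:10](C)=[O:7].C1C[C:4](=[O:5])C1`

Student: O7-C4 and C8-O5 have to be made here, but which other bonds change, and what does the calculation say of the two sides?

Tutor: Here are both sides as drawn: `COC[C:3](=[C:8]=[O:2])[C:10](C)=[O:7].C1C[C:4](=[O:5])C1>>COC[C:3]1=[C:10](C)[O:7][C:4]2(CCC2)[O:5][C:8]1=[O:2]`.

As drawn, from left to right, this step is a [4+2] cycloaddition of an alpha-oxoketene with a carbonyl compound to a 1,3-dioxin-4-one.

In `COC[C:3](=[C:8]=[O:2])[C:10](C)=[O:7]`, C3 carries a methoxymethyl group and is double-bonded to C8, the ketene carbon. C10, the ketone carbon attached to C3, carries a methyl group and is double-bonded to O7. The partner `[O:5]=[C:4]1CCC1` is cyclobutanone, a four-membered carbon ring whose carbonyl carbon C4 is double-bonded to O5.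

The right side holds one molecule, the spiro compound `COC[C:3]1=[C:10](C)[O:7][C:4]2(CCC2)[O:5][C:8]1=[O:2]`. O7-C4 is a new bond, joining the ketone oxygen of the oxoketene to the carbonyl carbon of cyclobutanone. C8-O5 is a new bond as well, joining the ketene carbon to the carbonyl oxygen of cyclobutanone. A six-membered ring closes through C3, C10, O7, C4, O5 and C8, and O7 and O5 each end as ring oxygens between two carbons. C4 is the spiro atom, shared by this new ring and the four-membered ring. No link between two atoms is lost as drawn. O7-C10 drops to a single bond, C4-O5 drops to a single bond, and C3-C8 drops to a single bond. C10-C3 rises to a double bond.

The class is one in which two molecules become one; everything here is at B3LYP-D3(BJ)/def2-SVP in the gas phase, the geometries and harmonic frequencies too; the two reaction energies told here are taken between the separate, relaxed molecules of the two sides, as the product side's energy less the reactant side's; 298.15 K, every species an ideal gas at 1 atm. A correction of +19.9 kcal/mol leads from this step's reaction energy of -30.6 kcal/mol in electronic energy to -10.7 kcal/mol in free energy. +16.4 kcal/mol is the entropy term by itself: two freely moving molecules have become one, which trades translation and rotation for vibration; zero-point energy and thermal enthalpy make up the other +3.5 kcal/mol of the correction. For the 22,021 computed steps of whatever class in which two molecules become one, the largest with 28 non-hydrogen atoms, the corrections have their median at +18.1 kcal/mol; +16.1 kcal/mol to +19.7 kcal/mol holds four in five; for a similar step of a class not counted here: add 18.1 kcal/mol to its electronic reaction energy; margin 2.0 kcal/mol. The margin is too narrow for some kinds of joining, though, whose correction is only about 15 kcal/mol. In this one class 473 steps are counted: median correction +19.7 kcal/mol, four fifths of them between +18.8 kcal/mol and +20.5 kcal/mol; this step's own correction lies inside that range. The finer rule puts the reaction energy in free energy of a further step of the class at its electronic reaction energy plus 19.7 kcal/mol, margin 0.9 kcal/mol, as far as that range reaches from the median; what the margin covers is the correction's spread, not the error of a reaction energy. The coarser rule, worked on this step, gives -12.5 kcal/mol where the calculation has -10.7 kcal/mol: 1.8 kcal/mol apart, inside the coarser rule's margin of 2.0 kcal/mol. With the class known, -30.6 kcal/mol plus 19.7 kcal/mol comes to -10.9 kcal/mol, which leaves 0.2 kcal/mol to the computed -10.7 kcal/mol, inside the class's margin of 0.9 kcal/mol; here the class's rule comes nearer.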